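`CO[C:6]1=[CH:1][CH:3]=[CH:7]C1.FC(F)(F)[CH:2]=[O:5]>>CO[C@:6]12C[C@H:7]([CH:3]=[CH:1]1)[O:5][C@@H:2]2C(F)(F)F`

`C[C:6]1=[CH:1][CH:3]=[CH:7]C1.FC(F)(F)[CH:2]=[O:5]>>C[C@@:6]12C[C@@H:7]([CH:3]=[CH:1]1)[O:5][C@H:2]2C(F)(F)F`

As drawn, from left to right, either reaction is a hetero-Diels-Alder reaction of a diene with a heterodienophile.

In both reactions the partner is the same aldehyde, trifluoroacetaldehyde, with its trifluoromethyl group on C2 and a double bond from C2 to O5. The other molecule in both is a substituted cyclopentadiene: a five-membered carbon ring with double bonds C6-C1 and C3-C7, a single bond C1-C3, and a methylene carbon closing the ring between C6 and C7. C6 and C7 are the two ends of the diene, and that is where the aldehyde adds. In the methoxy member and the methyl member alike, two new bonds form: C6-C2 and C7-O5. No bond breaks. C2-O5 drops to a single bond, C6-C1 and C3-C7 each drop to a single bond, and C1-C3 rises to a double bond. The one group that is changed stands on C6: a methoxy group in the methoxy member, a methyl group in the methyl member. C6 is thus a reacting atom, one of the two carbons of the diene at which a new bond forms. Each product is a bridged bicycle: a six-membered ring of C6, C1, C3, C7, O5 and C2, with the methylene carbon spanning C6 and C7. C6 keeps its methoxy or methyl group, and C2 its trifluoromethyl group.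

No lower barrier is named where the two lie within 1.0 kcal/mol; every barrier below is an electronic energy in the gas phase; no structure is optimised anew for either level: the geometries are those of B3LYP-D3(BJ)/def2-SVP; the two barriers have one kind of zero: the separated molecules.

At B3LYP/def2-SVP the barrier is 16.3 kcal/mol for the methoxy member and 14.1 kcal/mol for the methyl member; between the two lies a gap of 2.2 kcal/mol, the methyl member being the lower.

At B3LYP-D3(BJ)/def2-SVP, the methoxy member has a barrier of 8.4 kcal/mol and the methyl member one of 6.1 kcal/mol: the methyl member has the lower one, by 2.3 kcal/mol.

With the change of level the methoxy member's barrier moves by -7.9 kcal/mol and the methyl member's by -8.0 kcal/mol; the gap between the two, counted as the methyl member's barrier less the methoxy member's, changes from -2.2 kcal/mol to -2.3 kcal/mol, by 0.1 kcal/mol.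

Over 509 counted pairs, made of 516 reactions of this class, 7.2 kcal/mol is the median size of a barrier's move and 0.3 kcal/mol that of a gap's; eight of ten gaps move by 0.8 kcal/mol or less; counted over the 349 pairs whose gap is called at B3LYP/def2-SVP: the same order at B3LYP-D3(BJ)/def2-SVP in 322, the other order in 2, too close to call in 25; this pair is among those counted.

Should a further pair of this class come up, the gap at B3LYP-D3(BJ)/def2-SVP is usually found within 0.8 kcal/mol of the gap at B3LYP/def2-SVP; a barrier by itself moves by 7.2 kcal/mol in the median, at least twice as far as a gap (0.3 kcal/mol); these numbers leave aside how near either level comes to the truth.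

Here the gap moves by 0.1 kcal/mol and so lies within the 0.8 kcal/mol that eight of ten keep; the pair's order holds: the methyl member has the lower barrier at B3LYP/def2-SVP and at B3LYP-D3(BJ)/def2-SVP.

How often such an estimate holds was counted on some computed cases of the class; for further cases it may hold less often.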